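The question asks which bonds change in the step `[CH3:4][OH:9].C[C:8](C)=[N:2]c1ccc(C#N)cc1>>[CH2:4]=[O:9].C[CH:8](C)[NH:2]c1ccc(C#N)cc1` and what barrier the calculation gives for it. In the alcohol `[CH3:4][OH:9]`, the carbon C4 bears three hydrogens, one of them H4, and a hydroxyl group whose oxygen O9 bears H9. In the imine `C[C:8](C)=[N:2]c1ccc(C#N)cc1`, the carbon C8 bears two methyl groups and stands in a double bond to the nitrogen N2. Neither C8 nor N2 bears a hydrogen. N2 also carries an aryl ring, and that ring has a cyano group at the position para to N2. The step drawn here, read from left to right, is an uncatalysed transfer of two hydrogens from an alcohol to an imine. The two hydrogens leave neighbouring atoms of the alcohol, C4 and O9, and arrive at the two ends of the double bond of the imine, C8 and N2. The bond H4-C4 breaks and the new bond H4-C8 forms, which carries H4 from carbon to carbon. The bond O9-H9 breaks and the new bond H9-N2 forms, which carries H9 from oxygen to nitrogen. In the same step, C4-O9 rises to a double bond and C8-N2 drops to a single bond. The two unnamed hydrogens on C4, the two methyl groups on C8, the aryl ring on N2 and its cyano group stay in place as drawn. The products are the carbonyl compound `[CH2:4]=[O:9]`, in which C4 carries two hydrogens and a double bond to O9, and the amine `C[CH:8](C)[NH:2]c1ccc(C#N)cc1`, in which C8 now bears the former H4 beside its two methyl groups and N2 bears the former H9 beside its aryl ring. Gas phase, electronic energies, barriers from the separated molecules; the geometries come from B3LYP-D3(BJ)/def2-SVP. Between M06-2X/def2-TZVP and ωB97M-V/def2-TZVP this step's barrier moves by -0.1 kcal/mol: from 31.5 kcal/mol to 31.4 kcal/mol. For that change the class's median is -0.2 kcal/mol over 50 steps computed alike; eight of ten lie between -0.7 kcal/mol and +0.2 kcal/mol; this step lies inside that span. Between M06-2X/def2-TZVP and ωB97M-V/def2-TZVP the class's median move is small, -0.2 kcal/mol: on a next step of this class computed alike it is the allowance that counts: 0.5 kcal/mol around the barrier at M06-2X/def2-TZVP with the median added, as in eight of ten or more of these steps. On this step itself 31.5 kcal/mol with the median added gives 31.3 kcal/mol, 0.1 kcal/mol from the 31.4 kcal/mol at ωB97M-V/def2-TZVP: within that allowance; without the median added the miss is 0.1 kcal/mol; this step is one of the 50 steps counted.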